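Student: How high is the barrier when these two molecules close a ring, and what does the transition state look like?

Tutor: Let me start where a forecaster started who saw only the drawn structures. The forecaster thought at once of a ring closure in which both new bonds would be made through one transition state. Here are the players: partner A is `C[N-:2][N+:5]#[C:6]C(F)(F)F`, which bears N2, N5 and C6, and partner B is `N#C/[CH:7]=[CH:1]/C#N`, which bears C1 and C7. In partner A, N2 bears a methyl group and a formal negative charge, N5 bears the formal positive charge, and C6 bears the trifluoromethyl group. In partner B, C7 and C1 are the two carbons of the double bond, and each bears a cyano group. C6-C7 forms and N2-C1 forms, so the product holds a ring of five atoms.

On the barrier, the forecaster reasoned that partner A would push electron density into partner B. It reasoned that the two cyano groups should make partner B a willing taker. The forecaster argued that the trifluoromethyl group on C6 would blunt the push, while the methyl group on N2 was expected to give a little back. The forecaster concluded that the barrier should be neither vanishing nor forbidding. On the geometry, the forecaster pictured C6 as the softer end of partner A, and it expected a tighter contact at C6-C7 than at N2-C1. It thought that both contacts would still stand beyond their final lengths, so the transition state was expected to be early.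

Now to the calculation, geometry to begin with. The optimised saddle point has a single imaginary frequency of 284i cm-1, and the reacting atoms form a ring of five atoms there. On the carbon side the structure shows C6-C7 measuring 2.27 Å at the transition state. The forecast of 2.20 Å for C6-C7 is 0.07 Å shorter than the calculated value and counts as a hit. For reference, the finished ring has C6-C7 measuring 1.53 Å at the product end of the path. On the nitrogen side the saddle point shows N2-C1 measuring 2.43 Å at the transition state. As to that distance, the forecast of 2.45 Å for N2-C1 is 0.02 Å longer than the calculated value and counts as a hit.

How far have the bonds come? A word on definitions: charges are IAO charges and bond orders are Wiberg bond orders in the IAO basis, at B3LYP-D3(BJ)/def2-SVP. By that count, C6-C7 has made 27% of its change in bond order at the transition state, and N2-C1 has made 20% of its change in bond order. The calculation also finds that on average the two forming bonds stand at 24% of their change in bond order. On the position along the path, the blind forecast that the transition state would be early holds: this is an early transition state.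

That leaves your question about the height. The convention comes before any energy: what follows is free energy (harmonic, 1 M) at ωB97M-V/def2-TZVP on geometries from B3LYP-D3(BJ)/def2-SVP in the gas phase wherever nothing else is named, with each barrier counted from the complex of the two partners. The ring closure ends with a reaction energy in free energy (harmonic, 1 M) between the minima at the two ends of the path at ωB97M-V/def2-TZVP//B3LYP-D3(BJ)/def2-SVP in the gas phase that comes to -51.9 kcal/mol. The climb to the saddle point comes out as an 11.5 kcal/mol barrier in free energy (harmonic, 1 M) above the complex of the two partners at ωB97M-V/def2-TZVP//B3LYP-D3(BJ)/def2-SVP in the gas phase. The blind forecast of 15.0 kcal/mol for the barrier in free energy (harmonic, 1 M) above the complex of the two partners at ωB97M-V/def2-TZVP//B3LYP-D3(BJ)/def2-SVP in the gas phase lies 3.5 kcal/mol over the calculated value.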